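The question is which bonds change in the step below, what its transition state looks like and how high its barrier is.

The step as drawn is `c1(O)c2c(ccc(=O)[nH]2)c([C@H](CO)[N:1](CCCc2ccccc2)CCC[CH2:9][Br:3])cc1>>c1c2c([C@@H]([N+:1]3(CCCc4ccccc4)[CH2:9]CCC3)CO)ccc(c2[nH]c(=O)c1)O.[Br-:3]`. N1 is a tertiary amine nitrogen with three carbon substituents. One is a three-carbon chain that carries a phenyl ring. The second is a four-carbon chain whose terminal methylene, C9, bears Br3. The third is a stereogenic carbon that carries a hydroxymethyl group and a fused bicyclic ring system. The product holds a five-membered ring with a positively charged nitrogen, beside a separate bromide anion. Two bonds change: N1-C9 forms and C9-Br3 breaks. Read left to right, the step is a cyclisation in which an amine displaces bromide from its own chain.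

From these structures the forecaster reasoned that turning a neutral molecule into a cation and an anion would be costly. A tertiary amine with alkyl groups should attack readily, and bromide should be a good leaving group. Closing a five-membered ring should also help, while the branched substituent on N1 should work against the attack. The forecaster judged that these effects would partly offset each other. For the geometry, the forecaster reasoned that bromide would have to carry substantial negative charge at the transition state, so C9-Br3 should be greatly stretched. N1-C9 should be well developed at the saddle point but should stay longer than the final bond.

Now the transition state itself. As reference values the computation shows C9-Br3 measuring 1.95 Å at the path's reactant end and N1-C9 measuring 1.51 Å in the path's last minimum. Between these stand lengths of 2.04 Å for N1-C9 and 2.48 Å for C9-Br3 at the saddle point. The forecast of 2.05 Å for N1-C9 turned out 0.01 Å too long. On the breaking bond, the guess of 2.60 Å for C9-Br3 turned out 0.12 Å too long.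

How far have the two bonds changed? Bond orders are Wiberg values, from GFN2-xTB. The same structure carries an N1-C9 bond order of 0.32 at the transition state beside a C9-Br3 bond order of 0.57.

What remains is the energy. Energies and geometries come from OrbMol v2, a neural network potential. Barriers count from the minimum at the start of the path, as gas-phase electronic energy, unless noted. The step has a barrier of 25.2 kcal/mol. The blind forecast of 23.0 kcal/mol for the barrier ended up 2.2 kcal/mol too low. For the step as a whole the computation yields a -7.6 kcal/mol reaction energy, between the minima at either end, with the products still together as an ion pair. The path was followed from one initial conformer. The potential mimics ωB97M-V with def2-TZVPD.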